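`C[C:1](=O)[O:6]/[CH:4]=[CH:9]\[C:5](c1ccccn1)=[O:8]>>C[C:1](=O)[O:8]/[C:5](c1ccccn1)=[CH:9]\[CH:4]=[O:6]`

`Cc1ccc([C:5](/[CH:9]=[CH:4]\[O:6][C:1](C)=O)=[O:8])cc1>>Cc1ccc(/[C:5](=[CH:9]/[CH:4]=[O:6])[O:8][C:1](C)=O)cc1`

The two reactions shown share their class: either one, taken from left to right as drawn, is a 1,5-shift of an acyl group between the two oxygens of an enol ester of a 1,3-dicarbonyl compound.

The 2-pyridyl member and the 4-methylphenyl member share the labelled chain O6, C4, C9, C5, O8, and an acetyl group whose carbonyl carbon is C1. On the left-hand side of each, the acetyl group stands on O6, C4 is the alkene carbon bearing that oxygen, and C5 is a ketone carbon. On the right-hand side of each, the acetyl group stands on O8, C5 is the alkene carbon bearing that oxygen, and C4 is an aldehyde carbon. The right-hand side has the new bond O8-C1, and O6-C1 is lost. C5-C9 rises to a double bond, and so does C4-O6. O8-C5 drops to a single bond, and so does C9-C4. The one group that is changed stands on C5: a 2-pyridyl ring in one member, a 4-methylphenyl ring in the other. C5 is itself an atom whose bonds change, so on both sides the group is attached directly to a reacting atom: to the ketone carbon on the left, to the alkene carbon on the right. In the 2-pyridyl ring the nitrogen stands next to the ring carbon bonded to C5. In the 4-methylphenyl ring the methyl group stands at the ring position opposite that carbon.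

Lower means further towards the negative; at 1.0 kcal/mol or less apart, two reaction energies are too close to call; neither the kind of energy nor the level changes: each number is an electronic reaction energy at B3LYP-D3(BJ)/def2-SVP; both reaction energies are defined alike: the difference between the reactant and the product, each at its lowest located minimum, with the left-hand side subtracted; in the solvent model no structure is relaxed again: reactants and products stand as optimised in the gas phase.

In the gas phase the reaction energy of the 2-pyridyl member is 2.0 kcal/mol and that of the 4-methylphenyl member 0.9 kcal/mol; the difference comes to 1.1 kcal/mol, and the lower value belongs to the 4-methylphenyl member.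

The reaction energies in a conductor-like polarizable continuum model of toluene are 2.3 kcal/mol (the 2-pyridyl member) and 1.3 kcal/mol (the 4-methylphenyl member): too close to call, the difference being 1.0 kcal/mol.

Subtracting the 2-pyridyl member's reaction energy from the 4-methylphenyl member's gives the energy of a formal exchange: the 4-methylphenyl member's reaction forwards, the 2-pyridyl member's backwards.

From the gas phase to the conductor-like model of toluene, +0.3 kcal/mol is the shift of the 2-pyridyl member's reaction energy and +0.4 kcal/mol that of the 4-methylphenyl member's; with its sign, the difference is -1.1 kcal/mol before and -1.0 kcal/mol after the change, 0.1 kcal/mol apart.

For 292 pairs from 222 reactions of the class, one reaction energy shifts by 0.1 kcal/mol and a pair's difference by 0.2 kcal/mol (median sizes); in eight pairs out of ten the difference changes by 0.4 kcal/mol at most; a lower member is named in the gas phase in 76 pairs; in the conductor-like model of toluene that member stays lower in 63, gives way in none, and the call is too close in 13; that count includes this pair.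

Given a further pair from this class, the difference in the gas phase is kept as the estimate in the conductor-like model of toluene, with 0.4 kcal/mol either way covering eight cases out of ten; the ranking is kept in 63 of 76 ranked pairs; here the difference is no steadier than a single reaction energy, whose median shift is 0.1 kcal/mol against 0.2 kcal/mol; the counts compare one setting with the other and give no verdict on the continuum model.

The rule, applied to this pair, misses by 0.1 kcal/mol, within the 0.4 kcal/mol allowed; the 4-methylphenyl member lies lower in the gas phase, while in the conductor-like model of toluene no lower member can be named.

How often such an estimate holds was counted on some computed cases of the class; for further cases it may hold less often.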